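The reactant `FC(F)/[CH:8]=[CH:1]/[O:2][CH2:6][CH:9]=[CH2:4]` is an allyl vinyl ether. O2 carries on one side the vinyl pair C1 and C8, and on the other side the methylene C6, which continues through C9 to the terminal methylene C4. A difluoromethyl group sits on C8, the vinyl carbon that is not bonded to oxygen. In the product `FC(F)[C@@H:8]([CH2:4][CH:9]=[CH2:6])[CH:1]=[O:2]` the same C8 bears the difluoromethyl group, the aldehyde carbon C1 and the allyl chain, now attached through C4. Reading one drawing against the other gives the bond changes. C8-C4 forms. O2-C6 breaks. C1-O2 rises to a double bond and C6-C9 rises to a double bond. C8-C1 drops to a single bond and C9-C4 drops to a single bond. The six reacting atoms C8, C1, O2, C6, C9 and C4 close into a ring of six atoms at the transition state, and the shape of that ring on this path is a boat.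

What would one anticipate from the structures alone? The forecaster reasoned that a cyclic shift of this kind should run in a single stage with no intermediate. It reasoned that cleavage of the allylic carbon-oxygen bond should be helped by the developing carbonyl character and by delocalisation in the allyl part, so that the breaking should run ahead of the making of the new carbon-carbon bond. The forecaster judged that the release of energy on making the aldehyde would pull the transition state toward the reactant side, while the difluoromethyl group would push the forming bond toward the product side. Weighing these, the forecaster expected a transition state in the middle of the path. For the height, the forecaster thought that the boat shape should cost something over the chair alternative, and that the fluorinated group would add to the barrier of an unsubstituted parent.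

Two conventions come before the numbers: barriers are counted from the minimum at the reactant end of the path; unless something else is named they are given in electronic energy, in the gas phase, at B3LYP-D3(BJ)/def2-SVP. Further, the bond orders are of Wiberg's kind, in the IAO basis and the charges are IAO charges.

The walk along the path starts at the reactant end, where the things to look at are the distance between the two carbon termini and the state of the ether bond: at 4% of the stretch of the path in which the bonds change the electronic energy at B3LYP-D3(BJ)/def2-SVP in the gas phase is 17.3 kcal/mol above the minimum at the reactant end of the path, with C8-C4 at 2.70 Å (bond order 0.03), O2-C6 at 1.52 Å (0.84). The next place of interest is the top of the profile. There, the transition state lies at 40% of the stretch of the path in which the bonds change. The calculation gives a 30.0 kcal/mol barrier in electronic energy above the minimum at the reactant end of the path at B3LYP-D3(BJ)/def2-SVP in the gas phase. A single-point energy on the same geometry yields a 36.2 kcal/mol barrier in electronic energy above the minimum at the reactant end of the path at ωB97M-V/def2-TZVP//B3LYP-D3(BJ)/def2-SVP in the gas phase. On the height, the blind forecast of 33.0 kcal/mol for the barrier in electronic energy above the minimum at the reactant end of the path at B3LYP-D3(BJ)/def2-SVP in the gas phase was 3.0 kcal/mol too high.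

Beyond the top, the two bond orders are again the quantities to read: at 49% of the stretch of the path in which the bonds change the electronic energy at B3LYP-D3(BJ)/def2-SVP in the gas phase is 28.9 kcal/mol above the minimum at the reactant end of the path, with C8-C4 at 2.30 Å (bond order 0.40), O2-C6 at 2.09 Å (0.26). The sequence of the two events: the blind forecast that O2-C6 would change before C8-C4 along the path holds: along the path O2-C6 changes before C8-C4. The forecast that the transition state would be central holds: judged by how far the bond changes have come, the transition state is central. As for the course of the whole path, the forecast that the path would run in one stage holds: the path has a single stage.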